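`Cl[C:1]1=[CH:3][CH:6]=[CH:4]C1.O=C[C:7](F)=[CH2:5]`

One group separates the two reactions: the five-membered ring of the diene carries a chlorine atom on C1 in the chloro member, `Cl[C:1]1=[CH:3][CH:6]=[CH:4]C1`, and a methyl group on C1 in the methyl member, `C[C:1]1=[CH:3][CH:6]=[CH:4]C1`. Everything else is shared, including the partner `[CH2:5]=[C:7](F)C=O`, an alkene with fluorine and the aldehyde group on C7 and a methylene end at C5. Two bonds form, C1-C7 and C4-C5. The varied group stands directly on a reacting atom, one that gains a bond, while C4 lies at the other end of the diene. In the same step, C3-C6 rises to a double bond, and C1-C3, C6-C4 and C7-C5 each drop to a single bond. The reacting atoms form a ring of six atoms at each transition state, which is exo and has the aldehyde carbonyl group s-cis to the C7-C5 double bond in both members.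

What does exchanging the group on C1 do to the barrier? How do C1-C7, at the substituted carbon, and then C4-C5 respond? Where does the step end?

The level is ωB97M-V/def2-TZVP//B3LYP-D3(BJ)/def2-SVP in the gas phase and the energies are given in electronic energy, unless something else is named; a barrier is counted from the separated molecules. For the exchange at C1, going from the methyl member to the chloro member raises the barrier in electronic energy above the separated molecules at ωB97M-V/def2-TZVP//B3LYP-D3(BJ)/def2-SVP in the gas phase by 2.0 kcal/mol, from 11.0 kcal/mol to 13.0 kcal/mol.

The two transition states come next, and the forming bonds are followed through their bond orders. Bond orders are Wiberg bond orders in the IAO basis, at B3LYP-D3(BJ)/def2-SVP. How far have C1-C7 and C4-C5 come, and how evenly? The two members are about the same in the mean share of their change in bond order that the two forming bonds have made, the share of its change in bond order that C1-C7 has made, the share of its change in bond order that C4-C5 has made and the synchronicity, all at the transition state. Along the path, the transition state is early in both members. Which of the two new bonds has come further within each structure? At the transition state of the chloro member, C1-C7 is less advanced than C4-C5, and at the transition state of the methyl member, C4-C5 is further along than C1-C7.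

Both products are bridged bicycles in which C1 carries the varied group and is bonded to C7. For the overall step, the reaction energy in electronic energy between the separate, relaxed molecules of the two sides at ωB97M-V/def2-TZVP//B3LYP-D3(BJ)/def2-SVP in the gas phase for the methyl member, -32.4 kcal/mol, and that for the chloro member, -32.8 kcal/mol, are about the same. A last look goes to the barriers from the geometry optimisations: the barrier in electronic energy above the separated molecules at B3LYP-D3(BJ)/def2-SVP in the gas phase for the chloro member, 5.1 kcal/mol, is higher than that for the methyl member, 3.0 kcal/mol.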